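`C[C:3](=[O:1])[C@H:6](c1cccnc1)[SiH:9](C)C`

Two groups flank the reacting carbon C6 in the ketone `C[C:3](=[O:1])[C@H:6](c1cccnc1)[SiH:9](C)C`: the carbonyl carbon C3, which bears a methyl group and the double bond to O1, and a silyl group at Si9. C6 also carries a hydrogen and a pyridine ring, joined through a ring carbon that is separated from the ring nitrogen by one further carbon. On the other side of the arrow stands the silyl enol ether `C/[C:3]([O:1][SiH:9](C)C)=[CH:6]/c1cccnc1`. As drawn, from left to right, this step is a 1,3-shift of a silyl group from carbon to oxygen.

In the ketone, C6 is a stereocentre drawn with a defined configuration, and Si9 bears one hydrogen and two methyl groups besides its bond to C6. On the product side, Si9-O1 is a new bond, and Si9-C6 is gone: Si9 passes from C6 to O1. C3-O1 drops to a single bond, and C6-C3 rises to a double bond. O1 now links C3 to Si9, and the stereocentre at C6 is gone. As drawn, the methyl group on C3 and the pyridine ring on C6 stand on opposite sides of the new double bond.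

The two levels differ in how the energy is computed, not in the structures: the geometries are those of B3LYP-D3(BJ)/def2-SVP; reaction energies are differences between the reactant and the product, each at its lowest located minimum; all energies are electronic energies in the gas phase. This step's reaction energy reads -14.8 kcal/mol at M06-2X/def2-TZVP and -11.5 kcal/mol at ωB97M-V/def2-TZVP; that is a shift of +3.3 kcal/mol. Among the 203 steps counted for this class, the shift has its median at +2.9 kcal/mol; +2.5 kcal/mol to +3.4 kcal/mol holds eight of ten; this step, one of those counted, lies inside that span. On a further step of the class, its reaction energy at M06-2X/def2-TZVP plus 2.9 kcal/mol stands for the one at ωB97M-V/def2-TZVP, allowing 0.5 kcal/mol, that span's farthest reach from its median; such a margin covers the move from one level to the other and says nothing of the error left at the second. Applied to this step, the rule turns -14.8 kcal/mol into -11.9 kcal/mol (plus 2.9 kcal/mol), where ωB97M-V/def2-TZVP gives -11.5 kcal/mol, 0.4 kcal/mol away, inside the margin.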